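The forecaster pictured the ring of the left-hand molecule in `O=c1o[cH:9][cH:6][cH:3][cH:2]1.C[C:5](C(F)(F)F)=[CH2:8]>>C[C@:5]1(C(F)(F)F)[C@@H:9]2OC(=O)[C@@H:2]([CH:3]=[CH:6]2)[CH2:8]1` as the four-carbon diene and the alkene as the dienophile. The step drawn here, read from left to right, is a Diels-Alder reaction of a 2-pyrone with an alkene. Partner A is `O=c1[cH:2][cH:3][cH:6][cH:9]o1`, which bears C2, C3, C6 and C9, and partner B is `[CH2:8]=[C:5](C)C(F)(F)F`, which bears C5 and C8.

Partner A is a six-membered ring that holds one oxygen atom and a lactone carbonyl group. C2 stands next to the carbonyl carbon, C9 is joined to the ring oxygen, and C3 and C6 lie between them. In partner B, C8 is the methylene end of the double bond, and C5 carries a methyl group and a trifluoromethyl group. Two bonds form, C2-C8 and C9-C5, and the product is a bridged bicyclic lactone. C3-C6 rises to a double bond, and C2-C3, C6-C9 and C8-C5 each drop to a single bond.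

The forecaster reasoned that the ring would have to give up its delocalization. It also reasoned that the alkene would bring no strongly activating conjugating group. The trifluoromethyl group should lower the empty orbital of the alkene somewhat, while the methyl group should work the other way. The forecaster concluded from this balance on a figure for the barrier above the complex of the two partners. The forecaster expected the two forming bonds to differ clearly in length. The forecaster argued that the terminal methylene C8 should reach C2 readily and give the shorter contact. It reasoned that the methyl and trifluoromethyl groups on C5 would keep C9-C5 longer. The forecaster judged that the barrier and a modestly exothermic product would put the transition state in a central position.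

The calculation now takes up these questions in turn, beginning with the energy. Unless something else is named, barriers are counted from the complex of the two partners and given in electronic energy, in the gas phase, at ωB97M-V/def2-TZVP//B3LYP-D3(BJ)/def2-SVP. A first figure for the climb is a 15.0 kcal/mol barrier in electronic energy above the separated molecules at B3LYP-D3(BJ)/def2-SVP in the gas phase. The cost of distorting the partners comes next, and the electronic distortion energy of partner A at B3LYP-D3(BJ)/def2-SVP in the gas phase, 21.6 kcal/mol, is larger than that of partner B, 14.9 kcal/mol. Set against that cost stands an electronic interaction energy of -21.4 kcal/mol between the two distorted partners at the transition state at B3LYP-D3(BJ)/def2-SVP in the gas phase. The step carries a 26.0 kcal/mol barrier in electronic energy above the complex of the two partners at ωB97M-V/def2-TZVP//B3LYP-D3(BJ)/def2-SVP in the gas phase. The blind forecast of 27.0 kcal/mol for the barrier in electronic energy above the complex of the two partners at ωB97M-V/def2-TZVP//B3LYP-D3(BJ)/def2-SVP in the gas phase came out 1.0 kcal/mol too high, which counts as a hit. The step as a whole comes with a reaction energy that comes to -23.7 kcal/mol in electronic energy between the minima at the two ends of the path at ωB97M-V/def2-TZVP//B3LYP-D3(BJ)/def2-SVP in the gas phase.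

The geometry of the saddle point is the next question. At the methylene end of partner B, the optimised structure has C2-C8 measuring 2.19 Å at the transition state. The forecast of 2.15 Å for C2-C8 came out 0.04 Å too short, which counts as a hit. At the carbon that bears the two groups, the same structure has C9-C5 measuring 2.22 Å. For this contact, the forecast of 2.55 Å for C9-C5 came out 0.33 Å too long. The new bonds of the bicyclic product show C2-C8 measuring 1.56 Å at the product end of the path and C9-C5 measuring 1.57 Å.

Bond orders then describe how far the change has gone. By bond order is meant the Wiberg bond order in the IAO basis, by charge the IAO charge, at B3LYP-D3(BJ)/def2-SVP. The saddle point has a C2-C8 bond order of 0.40 at the transition state and a C9-C5 bond order of 0.36. Within the ring of partner A, the calculation has a C3-C6 bond order of 1.48, a C2-C3 bond order of 1.35 and a C6-C9 bond order of 1.35. The old double bond of partner B stands at a C8-C5 bond order of 1.43. C2-C8 stands at 41% of its change in bond order, and C9-C5 stands at 38% of its change in bond order. At the transition state, C2-C8 and C9-C5 are about equally far along, and the structure has a synchronicity of 0.96 at the transition state. The path has a single stage, and along the path C2-C8 and C9-C5 change together. On average the two forming bonds stand at 40% of their change in bond order at the transition state. On the look of the saddle point, the blind forecast that the transition state would be central does not hold: the saddle point is early.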